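What does the barrier of this step come to in two kinds of calculation, and what allowance do I make for a next step of its kind? Let us begin with the drawing, `C=[C:6](C)[C:4](=O)[O:7][CH:2]=O>>C=[C:6](C)[CH:2]=O.O=[C:4]=[O:7]`, and with the groups on the reacting atoms: C6 carries a methyl group and a methylene end, C4 a carbonyl oxygen, and C2 a hydrogen and a carbonyl oxygen, while O7 bridges C4 and C2. The steps classed with this one are steps that start from one molecule, taken from two public data sets and computed anew; they share one pattern of bonds with it: a carbon-carbon bond forms, a carbon-carbon bond breaks, a carbon-oxygen bond breaks and a carbon-oxygen single bond becomes a double bond. The sorting looks at the changing bonds and at which of them share an atom, at nothing beyond in the molecule; the members hold up to 10 non-hydrogen atoms. The reactant is a mixed anhydride, with a formyl group on one side of O7 and, on the other, an acyl group whose carbonyl carbon C4 is bonded to the alkene carbon C6. One molecule gives two. On the way from reactant to products, C4-C6 breaks and C2-O7 breaks, while C6-C2 forms and C4-O7 rises to a double bond. At the saddle point the reacting atoms C6, C4, O7 and C2 form a ring of four atoms. The new molecules are `C=[C:6](C)[CH:2]=O`, an unsaturated aldehyde whose carbonyl carbon C2 now bears C6, and `O=[C:4]=[O:7]`, carbon dioxide, in which C4 now bears its two oxygens alone. Electronic energies in the gas phase, barriers from the minimum at the reactant end of the path; both levels on geometries from B3LYP-D3(BJ)/def2-SVP. At B3LYP/def2-SVP this step's barrier is 60.0 kcal/mol, at B3LYP-D3(BJ)/def2-SVP 58.4 kcal/mol: a move by -1.6 kcal/mol. Among the 107 steps of its class computed alike the median move is -1.2 kcal/mol; between -2.2 kcal/mol and -0.3 kcal/mol lie eight of ten: this step lies inside that span. For a next step computed alike expect the barrier at B3LYP-D3(BJ)/def2-SVP within 1.0 kcal/mol of its barrier at B3LYP/def2-SVP plus the class's median: the sum lay that near in eight of ten or more of the steps counted. If nothing is added, this step's barrier at B3LYP/def2-SVP is 1.6 kcal/mol off the one at B3LYP-D3(BJ)/def2-SVP; with the median added the sum reads 58.8 kcal/mol and misses by 0.4 kcal/mol: within the allowance. The 107 steps counted include this step.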